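`[CH:1]#[N+:5][CH2-:4].C[C:8]#[C:9]C1OCCO1`

Question: what does exchanging the hydrogen on C1 for a methyl group do to the barrier and the transition state of this ring-forming step?

Both reactions use the same partner, `C[C:8]#[C:9]C1OCCO1`, in which C8 and C9 are joined by a triple bond. C8 carries a methyl group, and C9 carries a ring with two oxygen atoms. Both also use a chain of three atoms, C1, N5 and C4, with a triple bond between C1 and N5, a formal positive charge on N5 and a formal negative charge on C4. In both, C1-C9 forms and C4-C8 forms. The hydrogen member is drawn as `[CH:1]#[N+:5][CH2-:4].C[C:8]#[C:9]C1OCCO1>>C[C:8]1=[C:9](C2OCCO2)[CH:1]=[N:5][CH2:4]1`, and the methyl member as `C[C:1]#[N+:5][CH2-:4].C[C:8]#[C:9]C1OCCO1>>C[C:1]1=[N:5][CH2:4][C:8](C)=[C:9]1C1OCCO1`. Each product holds a new five-membered ring.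

The change sits directly on C1, an atom that gains a bond. This leaves three questions. How high is each barrier? How far has each new bond come at the transition state? What charge sits at each end of the chain?

For the barrier, what follows is electronic energy at ωB97M-V/def2-TZVP on geometries from B3LYP-D3(BJ)/def2-SVP in the gas phase wherever nothing else is named, with each barrier counted from the complex of the two partners. On this footing, going from the hydrogen member to the methyl member lowers the barrier in electronic energy above the complex of the two partners at ωB97M-V/def2-TZVP//B3LYP-D3(BJ)/def2-SVP in the gas phase by 1.6 kcal/mol, from 12.5 kcal/mol to 10.9 kcal/mol.

Now the two transition states. Here, by bond order is meant the Wiberg bond order in the IAO basis, by charge the IAO charge, at B3LYP-D3(BJ)/def2-SVP. In position along the path, the transition state is early in both members. C1-C9 is the bond at the changed group, and C4-C8 is the other new bond. At the transition state of the hydrogen member, C1-C9 and C4-C8 are about equally far along, and C4-C8 and C1-C9 are about equally far along at the transition state of the methyl member. Setting the members side by side, the two members are about the same in the share of its change in bond order that C1-C9 has made, the share of its change in bond order that C4-C8 has made, the charge on C9 and the charge on C8, all at the transition state.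

The charges on the chain differ. On the atom that carries the change, the charge on C1 at the transition state of the hydrogen member, -0.10 e, is more negative than that at the transition state of the methyl member, 0.06 e. At the other end of the chain, the charge on C4 at the transition state of the hydrogen member, -0.24 e, is more positive than that at the transition state of the methyl member, -0.27 e.

Where does each step end? In the calculation, the reaction energy in electronic energy between the minima at the two ends of the path at ωB97M-V/def2-TZVP//B3LYP-D3(BJ)/def2-SVP in the gas phase for the methyl member, -93.7 kcal/mol, is lower than that for the hydrogen member, -92.4 kcal/mol.

The method that supplied the geometries has barriers of its own. The hydrogen member has a barrier for the hydrogen member of 11.6 kcal/mol in electronic energy above the complex of the two partners at B3LYP-D3(BJ)/def2-SVP in the gas phase. The methyl member has a barrier for the methyl member of 10.0 kcal/mol in electronic energy above the complex of the two partners at B3LYP-D3(BJ)/def2-SVP in the gas phase.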